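My reaction is `C=[C:2]1[O:8][C:5](=O)[C@:9]1(C)c1ccccn1>>C=[C:2]=[O:8].C[C:9](c1ccccn1)=[C:5]=O`. As drawn, from left to right, this step is a [2+2] cycloreversion of a 4-alkylidene beta-lactone to two ketenes. The forecaster thought that this ring would split across two bonds and release two ketenes. I read the drawing before going further. The ring has four atoms: C2, O8, C5 and C9. C9 is a quaternary carbon, joined to C2, to C5, to a methyl group and to a pyridyl ring. C2 bears the exocyclic methylene. C5 is the carbonyl carbon of the ring. C9-C2 breaks. C5-O8 breaks. O8-C2 rises to a double bond and so does C9-C5. C2 and O8 leave with the methylene as the parent ketene. C9 and C5 leave with the methyl group, the pyridyl ring and the carbonyl oxygen.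

That settles the atoms. Now the reasoning from the structures alone. The forecaster judged a concerted split of a four-membered ring to be electronically disfavored. It expected a strongly asynchronous, polar transition state. The forecaster argued that the substituents should decide which bond goes ahead. It reasoned that C9-C2 would stretch first. C9 should then take on carbanionic character, stabilized by the pyridyl ring. C2 should take on cationic character, stabilized by lone-pair donation from O8. The forecaster thought C5-O8 would lag since its cleavage would be helped only once C2 was depleted. The forecaster pictured C9-C2 as the longer of the two bonds at the saddle point and C5-O8 as the shorter. The forecaster reasoned that one bond far along and the other barely begun should add up to a central transition state. On energy, the forecaster judged that breaking two ring bonds to give two cumulated fragments would be costly. It expected the aryl group to lower that cost in part. The forecaster guessed its barrier from that balance.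

I go to the calculation, one item at a time. The saddle point has a single imaginary frequency of 456i cm-1. Of the stretching of the two breaking bonds in the imaginary mode, C9-C2 makes up 48%. The path runs in one stage.

I take the carbon-carbon ring bond. The optimised reactant has C9-C2 measuring 1.52 Å at the reactant end of the path. The saddle point shows C9-C2 measuring 1.75 Å at the transition state. The forecast of 2.20 Å for C9-C2 is 0.45 Å longer than the calculated value.

I move to the carbon-oxygen ring bond. The path opens with C5-O8 measuring 1.39 Å at the reactant end of the path. The saddle point shows C5-O8 measuring 2.34 Å at the transition state. The forecast of 1.75 Å for C5-O8 is 0.59 Å shorter than the calculated value.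

Distances are done. I want bond orders now. By bond order is meant the Wiberg bond order in the IAO basis, by charge the IAO charge, at B3LYP-D3(BJ)/def2-SVP. The saddle point has C9-C2 with a bond order of 0.61 at the transition state and C5-O8 with a bond order of 0.13. The other two ring bonds show C9-C5 with a bond order of 1.19 and O8-C2 with a bond order of 1.46. C9-C2 has made 37% of its change in bond order. C5-O8 has made 87% of its change in bond order. The two breaking bonds have made 62% of their change in bond order on average. The two breaking bonds show a synchronicity of 0.60 at the transition state. The blind forecast that the transition state would be central does not hold: the transition state is late.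

One atom is worth a look. At O8 I read O8 with a charge of -0.32 e at the reactant end of the path and then O8 with a charge of -0.54 e at the transition state.

Last comes the energy. Barriers are counted from the reactant at its lowest located minimum; unless something else is named they are given in free energy (harmonic, 1 atm), in the gas phase, at ωB97M-V/def2-TZVP//B3LYP-D3(BJ)/def2-SVP. For the whole step, the calculation gives a reaction energy of 9.2 kcal/mol in free energy (harmonic, 1 atm) between the separate, relaxed molecules of the two sides at ωB97M-V/def2-TZVP//B3LYP-D3(BJ)/def2-SVP in the gas phase.

A side question on the medium comes next. Going from the gas phase to the SMD (solvation model based on density) continuum model of acetonitrile at B3LYP-D3(BJ)/def2-SVP, in electronic energy, lowers the barrier, counted from the reactant at its lowest located minimum, by 3.5 kcal/mol. Going from the gas phase to the SMD (solvation model based on density) continuum model of toluene at B3LYP-D3(BJ)/def2-SVP, in electronic energy, lowers the barrier, counted from the reactant at its lowest located minimum, by 1.3 kcal/mol.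

Now I return to the gas phase and the height of the barrier. On the geometries optimised at B3LYP-D3(BJ)/def2-SVP, the saddle point's and those of the minima on both sides, the barrier in free energy (harmonic, 1 atm) above the reactant at its lowest located minimum in the gas phase comes to 44.7 kcal/mol at B3LYP-D3(BJ)/def2-SVP, 46.6 kcal/mol at B3LYP/6-31G(d), 41.0 kcal/mol at B3LYP-D3(BJ)/def2-TZVP, 51.2 kcal/mol at ωB97X-D/def2-SVP and 46.6 kcal/mol at ωB97M-V/def2-TZVP. The blind forecast of 37.0 kcal/mol for the barrier in free energy (harmonic, 1 atm) above the reactant at its lowest located minimum at ωB97M-V/def2-TZVP//B3LYP-D3(BJ)/def2-SVP in the gas phase lies 9.6 kcal/mol under the calculated value.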